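Which groups sit at the reacting atoms of `COC(=O)C[C:1]1=[CH:7][CH:8]=[CH:5][C:3](C)(C)[S:9]1>>COC(=O)C[C:1](/[CH:7]=[CH:8]\[CH:5]=[C:3](C)C)=[S:9]`? C3 carries two methyl groups and has no hydrogen. C1 carries a methylene group, and that methylene is bonded to the carbonyl carbon of a methyl ester. S9 has no substituent, and its two partners in the ring are C1 and C3. C5, C7 and C8 carry one hydrogen each.

As drawn, from left to right, this step is a six-electron ring opening of a 2H-thiopyran, in which the bond from sulfur to the saturated ring carbon breaks, to an open-chain thiocarbonyl compound with a cis middle double bond.

What is the molecule on the left? It is a ring of six atoms, one sulfur and five carbons, with two carbon-carbon double bonds in it.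

What is the molecule on the right? It is an open chain in which S9 is bonded to C1 alone, and C3, with its two methyl groups, stands at the far end from S9. Along that chain, three double bonds, one between carbon and sulfur and two between carbons, alternate with two single bonds.

Which bonds are gone, and which are new? S9-C3 breaks, and no bond forms between atoms that were apart. S9-C1 rises to a double bond. C8-C7 and C3-C5 each rise to a double bond as well. C7-C1 and C5-C8 each drop to a single bond.

The comparison is of electronic energies in the gas phase; reaction energies are differences between the reactant and the product, each at its lowest located minimum; both levels are run on one set of geometries, from B3LYP-D3(BJ)/def2-SVP.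

This step's reaction energy reads 13.1 kcal/mol at B3LYP-D3(BJ)/def2-SVP and 20.2 kcal/mol at ωB97M-V/def2-TZVP; the shift is +7.1 kcal/mol.

Among the 290 steps counted for this class, the same change of level shifts the reaction energy by +5.6 kcal/mol in the median, by +3.8 kcal/mol to +7.0 kcal/mol in eight of ten; this step is among those counted and lies over that span.

With a further step of this class in hand, the reaction energy at ωB97M-V/def2-TZVP is estimated as the one at B3LYP-D3(BJ)/def2-SVP plus 5.6 kcal/mol, usually to within 1.8 kcal/mol, as far as that span reaches from the median; that margin is on the change of level alone.

Applied to this step, the rule turns 13.1 kcal/mol into 18.7 kcal/mol (plus 5.6 kcal/mol); the calculation at ωB97M-V/def2-TZVP has 20.2 kcal/mol, a gap of 1.5 kcal/mol, inside the margin; a step beyond the span's end nearer the median can still lie inside the margin, which is the span's longer side.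

How often such an estimate holds was counted on some computed cases of the class; for further cases it may hold less often.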